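`COC(=O)[C:4]1=[C:5](C(F)(F)F)[N:9](C)[C:1](=[O:3])[C:2]1=O>>COC(=O)[C:4](/[C:5](C(F)(F)F)=[N:9]/C)=[C:2]=O.[C-:1]#[O+:3]`

`COC(=O)[C:4]1=[C:5](c2ccccc2)[N:9](C)[C:1](=[O:3])[C:2]1=[O:7]>>COC(=O)[C:4](/[C:5](c1ccccc1)=[N:9]/C)=[C:2]=[O:7].[C-:1]#[O+:3]`

The two reactions drawn here belong to one class: read from left to right, each is a loss of carbon monoxide from a pyrrole-2,3-dione to an imidoylketene.

The trifluoromethyl member and the phenyl member share the same core: each starts from a five-membered ring of four carbons and one nitrogen. The ring holds two carbonyl groups on neighbouring carbons and one carbon-carbon double bond. Going round the ring, N9 carries a methyl group and is bonded to C1, the carbonyl carbon with O3. C1 is bonded to C2, the other carbonyl carbon. C2 is bonded to C4, which carries the methyl ester group, and C4 is double-bonded to C5, which closes the ring back to N9. In both members two ring bonds break, N9-C1 and C1-C2, and C1 leaves with O3 as carbon monoxide, with C1-O3 rising to a triple bond. The ring opens to a chain. N9-C5 rises to a double bond, an imine with the methyl group still on N9. C4-C5 drops to a single bond. C2-C4 rises to a double bond and C2 keeps its own oxygen: this is the ketene unit. The one group that is changed is the substituent on C5: a trifluoromethyl group in the trifluoromethyl member, a phenyl ring in the phenyl member. C5 neither gains nor loses a neighbour, and only its bond orders change; it stands next to N9, one end of the breaking N9-C1 bond. The products are the open-chain imidoylketene, carrying that same group on C5, and one molecule of carbon monoxide.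

One set of geometries, from the gas phase, serves both media; which barrier is the lower is said only for gaps over 1.0 kcal/mol; the zero of both barriers is the reactant at its lowest located minimum; all barriers here are electronic energies from one level, B3LYP-D3(BJ)/def2-SVP.

The barriers in the gas phase are 43.3 kcal/mol for the trifluoromethyl member and 46.0 kcal/mol for the phenyl member: the two lie 2.7 kcal/mol apart, and the trifluoromethyl member has the lower barrier.

In a conductor-like polarizable continuum model of toluene one finds a barrier of 45.3 kcal/mol for the trifluoromethyl member and of 49.0 kcal/mol for the phenyl member: the two lie 3.7 kcal/mol apart, and the trifluoromethyl member has the lower barrier.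

The barriers move by +2.0 kcal/mol for the trifluoromethyl member and by +3.0 kcal/mol for the phenyl member between the gas phase and the conductor-like model of toluene: the gap (the phenyl member's barrier less the trifluoromethyl member's) goes from +2.7 kcal/mol to +3.7 kcal/mol and so moves by 1.0 kcal/mol.

With 252 pairs of 158 reactions of this class counted, 2.8 kcal/mol is the median size of a barrier's move and 0.3 kcal/mol that of a gap's; eight of ten gaps move by 0.7 kcal/mol or less; the order that is called in the gas phase, in 186 pairs, stands in the conductor-like model of toluene in 181, is turned round in none and is too close to call in 5; this pair is one of those counted.

Where a further pair of the class comes in, the estimate of the gap in the conductor-like model of toluene is the gap in the gas phase, to within 0.7 kcal/mol in eight cases of ten; a single barrier is another matter: its median move, 2.8 kcal/mol, is at least twice the gap's, 0.3 kcal/mol; what is counted is what the change of medium does to a pair's gap, not the error of the continuum model.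

With 1.0 kcal/mol, the move of this pair's gap lies beyond the allowance of 0.7 kcal/mol; the pair's order holds: the trifluoromethyl member has the lower barrier in the gas phase and in the conductor-like model of toluene.

How often such an estimate holds was counted on some computed cases of the class; for further cases it may hold less often.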